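What sits on the sulfur of `[CH2-:8][S@+:5]([CH2:9][CH3:1])[c:6]1cccc(C#N)c1`? S5 carries a formal positive charge and three carbons: C6 of a benzene ring with a cyano group in the meta position, the methylene carbon C8 with a formal negative charge, and C9 of an ethyl group. C9 is the methylene carbon of that group, C1 is its methyl carbon, and H1 is one of the three hydrogens on C1.

What does the reaction turn this molecule into? As drawn, it is `N#Cc1ccc[c:6]([S@+:5]([CH2-:8])[CH2:9][CH3:1])c1>>N#Cc1ccc[c:6]([S:5][CH3:8])c1.[CH2:9]=[CH2:1]`.

As drawn, from left to right, this step is an alpha',beta elimination of a free sulfonium ylide over five centres, the ylide carbon taking the beta hydrogen, giving an alkene and a sulfide.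

Which bonds change, and between which atoms? H1-C1 breaks, H1-C8 forms, C9-S5 breaks, and C1-C9 rises to a double bond.

What is new in the products? In `[CH3:8][S:5][c:6]1cccc(C#N)c1`, S5 is neutral and bears two carbons, C6 and C8, and C8 is now a methyl carbon holding the former H1. The second product, `[CH2:9]=[CH2:1]`, is ethene, with C9 and C1 joined by the new double bond.

In this class one molecule passes through the saddle point; level, geometries and harmonic frequencies: B3LYP-D3(BJ)/def2-SVP, gas phase; both barriers count from the reactant at its lowest located minimum.

To the electronic barrier is added the change in zero-point energy, the energy that a molecule's vibrations keep even at absolute zero.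

On this step a correction of -2.1 kcal/mol links the electronic barrier, 12.6 kcal/mol, to the barrier with zero-point energy, 10.5 kcal/mol.

62 steps counted for the class: a median correction of -2.2 kcal/mol, four in five between -2.4 kcal/mol and -1.9 kcal/mol; this step's correction lies inside that range.

For a further step of the class: its electronic barrier less 2.2 kcal/mol, margin 0.3 kcal/mol: enough in at least four of five counted steps.

Here: 10.4 kcal/mol with the median correction, 10.5 kcal/mol by the calculation: 0.1 kcal/mol apart, inside the margin. B3LYP-D3(BJ)/def2-SVP puts this step's electronic barrier too low: on the same geometries ωB97M-V/def2-TZVP gives 20.8 kcal/mol.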